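`FC(F)(F)[C:9]#[N+:7][S-:4].c1csc([CH:2]=[O:8])c1>>FC(F)(F)[C:9]1=[N:7][S:4][C@@H:2](c2cccs2)[O:8]1`

`[CH:9]#[N+:7][S-:4].c1csc([CH:2]=[O:8])c1>>c1csc([C@H:2]2[S:4][N:7]=[CH:9][O:8]2)c1`

One class holds both reactions shown: taken from left to right as drawn, either one is a 1,3-dipolar cycloaddition of a nitrile sulfide to a carbonyl group.

A single group separates the two: C9 carries a trifluoromethyl group in the trifluoromethyl member and a hydrogen atom in the hydrogen member. On the left-hand side of each reaction stand two molecules: the nitrile sulfide, with the chain C9, N7, S4, and the thiophene aldehyde, whose aldehyde carbon C2 is double-bonded to O8. In the nitrile sulfide, N7 bears a positive formal charge and S4 a negative one. The right-hand side holds one molecule, which carries no formal charges. Two bonds form in both members: C9-O8 joins the nitrile carbon to the carbonyl oxygen, and S4-C2 joins the sulfur to the carbonyl carbon. No bond breaks. O8-C2 drops to a single bond, and C9-N7, drawn triple on the left-hand side, is drawn double on the right-hand side. The product carries a five-membered ring with two carbons, one nitrogen, one oxygen and one sulfur. Its atoms run C9, N7, S4, C2, O8 in turn. The changed group stands directly on C9, an atom whose bonds change, on both sides of the reaction; in the product, C9 is the ring carbon between N7 and O8.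

A difference of 1.0 kcal/mol or less is too close to call; above that, the lower reaction energy is the more negative or less positive one; the reaction energies compared are electronic ones, from the single level B3LYP-D3(BJ)/def2-SVP; reactants and products keep their gas-phase structures, and the solvent model is applied to these in a single-point calculation; one definition serves both members: right-hand side less left-hand side, taken between the separate, relaxed molecules of the two sides.

The reaction energies in the gas phase are -32.8 kcal/mol (the trifluoromethyl member) and -29.9 kcal/mol (the hydrogen member); the trifluoromethyl member's reaction energy is the lower of the two, by 2.9 kcal/mol.

In a conductor-like polarizable continuum model of acetonitrile the reaction energy of the trifluoromethyl member is -30.9 kcal/mol and that of the hydrogen member -25.6 kcal/mol: the trifluoromethyl member is lower in reaction energy by 5.3 kcal/mol.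

The difference, the hydrogen member's reaction energy less the trifluoromethyl member's, is what a formal exchange would cost or give: the hydrogen member's reaction forwards together with the trifluoromethyl member's backwards.

The step from the gas phase to the conductor-like model of acetonitrile changes the reaction energy of the trifluoromethyl member by +1.9 kcal/mol and that of the hydrogen member by +4.3 kcal/mol; the difference between the two changes by 2.4 kcal/mol, from +2.9 kcal/mol to +5.3 kcal/mol.

Within the class (38 counted pairs from 36 reactions), a reaction energy shifts by 4.8 kcal/mol in the median, a difference by 1.6 kcal/mol (sizes only); eight in ten differences change by 2.8 kcal/mol at most; a lower member is named in the gas phase in 31 pairs; in the conductor-like model of acetonitrile that member stays lower in 29, gives way in 1, and the call is too close in 1; the pairs counted for the class include this pair.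

On a further pair from this class, estimate the difference in the conductor-like model of acetonitrile by the one in the gas phase; eight times out of ten the two lie within 2.8 kcal/mol; of the 31 ranked pairs the ranking survives in 29; single reaction energies are shifted at least twice as much, 4.8 kcal/mol against 1.6 kcal/mol in the median; whether the continuum model is right in itself, these counts do not say.

Held against that rule, this pair's difference changes by 2.4 kcal/mol, within the rule's 2.8 kcal/mol; the ranking is the same both times: the trifluoromethyl member lies lower in the gas phase and in the conductor-like model of acetonitrile.

How often such an estimate holds was counted on some computed cases of the class; for further cases it may hold less often.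

On the same geometries the more reliable ωB97M-V/def2-TZVP gives gas-phase reaction energies of -42.4 kcal/mol for the trifluoromethyl member and -37.7 kcal/mol for the hydrogen member.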